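`F[c:5]1nc[cH:9][n:3][n:4]1.COc1ccc(C[C:7]#[CH:1])cc1`

C5-C1, C9-C7, C5-N4 and N3-C9 are the bonds at stake in `F[c:5]1nc[cH:9][n:3][n:4]1.COc1ccc(C[C:7]#[CH:1])cc1>>COc1ccc(C[c:7]2[cH:9]cn[c:5](F)[cH:1]2)cc1.[N:3]#[N:4]`. The step drawn here, read from left to right, is a Diels-Alder reaction of a triazine or pyridazine with an alkyne in which dinitrogen leaves in the same kinetic step. From the saddle point the path followed at this level leads down to the aromatic ring and dinitrogen; at the bicyclic adduct's geometry, far below the saddle point, it crosses a nearly flat shelf, falling only a little, without stopping at a minimum: on this path cycloaddition and loss of dinitrogen are one step.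

What stands on the left? The triazine `F[c:5]1nc[cH:9][n:3][n:4]1` is a six-membered ring of three nitrogens and three carbons. Going round it from C5, there are an unlabelled nitrogen, an unlabelled carbon, C9, N3 and N4, and N4 closes the ring to C5. C5 carries fluorine and C9 carries hydrogen.

And the partner? The alkyne `[CH:1]#[C:7]Cc1ccc(OC)cc1` has a triple bond between C1 and C7. C1 is the terminal carbon and carries hydrogen. C7 carries a methylene group, and that methylene links it to a benzene ring with a methoxy group in the para position.

What stands on the right? The larger product, `COc1ccc(C[c:7]2[cH:9]cn[c:5](F)[cH:1]2)cc1`, is a pyridine, a six-membered ring with one nitrogen, whose carbons include C1, C5, C7 and C9. C1 stands between C5 and C7, and C7 is bonded to C9. The fluorine on C5 places it beside the ring nitrogen, and the methylene on C7 joins the pyridine to the benzene ring. The other product, `[N:3]#[N:4]`, is dinitrogen, made of N3 and N4 with a triple bond between them.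

Which bonds differ between the two sides? C5-C1 and C9-C7 are the new bonds, and each joins a carbon of the alkyne to a carbon of the triazine. C5-N4 and N3-C9 are lost, and these two breaks free the pair N3 and N4 from the ring.

Reaction energies are differences between the separate, relaxed molecules of the two sides; the comparison is of electronic energies in the gas phase; the two levels differ in how the energy is computed, not in the structures: the geometries are those of B3LYP-D3(BJ)/def2-SVP. This step's reaction energy is -100.7 kcal/mol at B3LYP-D3(BJ)/def2-SVP and -102.5 kcal/mol at ωB97M-V/def2-TZVP; the shift is -1.8 kcal/mol. In this class, with 296 steps counted, the shift has a median of -1.8 kcal/mol, eight of ten from -2.9 kcal/mol to -1.0 kcal/mol; this step is among those counted and lies inside that span. Given a further step of the class, the reaction energy at ωB97M-V/def2-TZVP is estimated as the one at B3LYP-D3(BJ)/def2-SVP less 1.8 kcal/mol; 1.1 kcal/mol is the margin, as far as that span reaches from the median; the margin is on the shift between the two levels alone, not on how accurate either level is; a margin of more than half the median (1.1 kcal/mol on 1.8 kcal/mol) leaves the sign of the shift settled in eight cases of ten and its size open between -2.9 kcal/mol and -1.0 kcal/mol: what carries over is which way, not how far. Worked on this step, -100.7 kcal/mol less 1.8 kcal/mol makes -102.5 kcal/mol: the value at ωB97M-V/def2-TZVP, to the tenth; taken over unchanged, the value at B3LYP-D3(BJ)/def2-SVP would lie 1.8 kcal/mol from the one at ωB97M-V/def2-TZVP.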